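This discussion takes up two computed steps, drawn as `C[C:1](C)([C:4](=O)O)[CH2:11][OH:8]>>C[C:1](C)=[CH2:11].O=[C:4](O)[OH:8]` and `C[CH2:5][CH:6]1CC[CH:14]([OH:13])[O:12]1>>C(C[CH:6]=[O:12])[CH:14]=[O:13].C[CH3:5]`, the first reaction and the second reaction in that order. Which of the two carries the higher barrier, the breakup of the hydroxy acid into isobutene and carbonic acid or the breakup of the cyclic hemiacetal into butanedial and ethane, and how does the gap between them compare in electronic energy and in free energy?

The starting molecule of the first reaction is a hydroxy acid. Its quaternary carbon, C1, carries two methyl groups, the carboxyl carbon C4 and the methylene carbon C11, and C11 bears the hydroxyl oxygen O8. Through the skeleton, the path from C4 to O8 runs over C1 and C11. In the drawing, O8 leaves C11 and attaches to C4: C4-O8 forms and C11-O8 breaks. C1-C4 breaks in the same step, and C1-C11 rises to a double bond. What is there at the end that was not there at the start is a carbon-carbon double bond between C1 and C11, in isobutene, and a carbon bearing three oxygens, C4, in carbonic acid. The hydrogens of the hydroxy acid stay where they are drawn: those of the methyl groups and of C11 on carbon, those of the hydroxyl and the carboxyl group on oxygen.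

The starting molecule of the second reaction is a cyclic hemiacetal, a ring of five atoms with one oxygen, O12. That oxygen links two ring carbons: C6, which bears an ethyl group through its methylene carbon C5, and C14, which bears the hydroxyl group with O13 and H13. The two remaining ring members are methylene carbons. In the drawing, H13 passes from O13 to C5: C5-H13 forms and O13-H13 breaks. C14-O12 breaks and C6-C5 breaks in the same step. The ring opens, with O12 staying on C6 and O13 staying on C14. C14-O13 rises to a double bond, and C6-O12 rises to a double bond. The product butanedial has an aldehyde group at C6 and another at C14, and the former ethyl group appears as ethane, with the former H13 on C5.

The two drawings share some features. Each starting molecule bears a hydroxyl group, each reaction breaks a carbon-carbon bond and a carbon-oxygen bond, and each ends with a carbonyl group in a product. They part in what is built: the first reaction makes a carbon-oxygen single bond and a carbon-carbon double bond, the second a carbon-hydrogen bond and two carbon-oxygen double bonds. The first starts from an open chain and the second from a ring; the first ends with an alkene and an acid, the second with a dialdehyde and an alkane. Looking at the atoms of the changing bonds, one or more of the bonds that form or break in the second reaction end at a hydrogen atom, in the first reaction none does; both start from one molecule and end as more than one; the two are paired because their electronic barriers lie within 5.0 kcal/mol, their heavy atoms within three, they share no molecule and are not of one class.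

At the transition state of the first reaction the reacting atoms form a ring of four atoms; at that of the second reaction, a ring of six atoms. The four are C1, C4, O8 and C11. The six are C5, H13, O13, C14, O12 and C6.

The level is ωB97M-V/def2-TZVP on geometries from B3LYP-D3(BJ)/def2-SVP in the gas phase throughout; each barrier is counted from the minimum at the reactant end of the path. A frequency calculation at B3LYP-D3(BJ)/def2-SVP gives the zero-point and thermal terms; the temperature is 298.15 K.

From electronic energy to free energy, the first reaction's barrier in kcal/mol reads 72.4 (electronic energy), 69.2 (zero-point energy added), 69.2 (enthalpy), 69.6 (free energy, harmonic, 1 atm), 69.4 (free energy, low modes after Grimme, 1 M). The second reaction's barrier in kcal/mol: electronic energy 77.1; with zero-point energy 71.7; enthalpy 71.6; free energy (harmonic, 1 atm) 72.2; free energy (low modes after Grimme, 1 M) 72.0.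

A move of the standard state from 1 atm to 1 M changes neither free-energy barrier: one species goes in and one saddle point comes out in each reaction. Apart from the standard state, the last step moves the first reaction's barrier by about -0.2 and the second's by about -0.3 kcal/mol: the low modes' treatment after Grimme.

The second reaction's barrier is the higher in both: by 4.7 kcal/mol in electronic energy and by 2.6 kcal/mol in free energy (low modes after Grimme, 1 M), a gap narrower by 2.1 kcal/mol. Step by step, the first reaction's barrier less the second's changes by +2.2 with zero-point energy, by +0.1 on the way to enthalpy, by -0.2 on the way to free energy and by 0.0 kcal/mol in the last step; a plus raises the first reaction's barrier against the second's. Of the four steps zero-point energy moves the gap most; among pairs of this kind (a hydrogen at the changing bonds in one reaction alone; both from one molecule to more than one) chosen as this one is, computed alike, in which one step leads at all, it is that step in 81 of every 100. Zero-point energy shifts the second reaction's barrier by -5.4 and the first reaction's by -3.2 kcal/mol; the lower of the two steps is the second reaction's.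

The bond O13-H13 breaks at the hydroxyl group on C14, the ring carbon bonded to O12. Before anything changes the first reaction has ten bonds to hydrogen as drawn, the second twelve. The first reaction has ten modes above 2,500 cm-1 in the reactant and ten at the saddle point; the second has twelve and eleven; in both the first count equals the number of bonds to hydrogen atoms; the second reaction has one such mode fewer at its saddle point and one bond to hydrogen that breaks, O13-H13; the first reaction has none fewer and none that breaks. Of the two zero-point steps the modes above 2,500 cm-1 give +0.4 in the first reaction and -5.2 kcal/mol in the second, the lower in the second reaction; all other modes together give -3.6 in the first and -0.2 kcal/mol in the second. In this pair, as in 82 of 100 of its kind, the lower zero-point step is that of the reaction with a hydrogen among the atoms whose bonds form or break; here every pair of the kind is counted, whichever step leads, and only the two zero-point steps are compared. Stretches of bonds to hydrogen make up the modes above 2,500 cm-1; the second reaction's saddle point has one such stretch fewer than the reactant, that of the bond to hydrogen that breaks, and that stretch's zero-point energy comes off the barrier; the modes above 2,500 cm-1 put 5.6 kcal/mol between the two zero-point steps, and all other modes together close 3.4 kcal/mol of that gap again.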